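The forecaster had the two drawn structures, the bonds that change and the method in front of it, and no number from the calculation. The starting material is `C=C(C(C)=O)/C(N)=N/C`, the product `C=C(C(C)=O)N(C)[C-]=[NH2+]`. Read with labels, `C=[C:9](C(C)=O)/[C:3](N)=[N:6]/C>>C=[C:9](C(C)=O)[N:6](C)[C-:3]=[NH2+]`, the job is plain. C9 is the alkene carbon that carries the acetyl group, and it starts out attached to C3. C3 also carries the amino group and is double-bonded to N6, which bears a methyl group. In the step C3-C9 breaks and C9-N6 forms. C9 simply moves over to the neighbouring atom, and the three reacting atoms make a three-membered ring on the way. In the product C3 is left with two nitrogen neighbours and is drawn with a negative formal charge next to a positively charged amino nitrogen.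

The forecaster reasoned that C3 would end up as a carbene. It thought that such a carbon would be helped by its two nitrogen neighbours and would still lie above the amidine in energy. The barrier, it argued, should be at least that energy gap plus whatever the return shift costs. The forecaster judged that the enone carbon would be a poor migrating group. From the climb in energy it inferred that the transition state should look like the product and come late. The old bond to C3 was expected to be stretched a long way there, and the new bond to N6 was expected to be close to its final length.

Now to the optimised saddle point, starting with geometry. It has a single imaginary frequency of 465i cm-1, and the path has a single stage. The new bond is found as C9-N6 at 1.66 Å at the transition state, on its way to C9-N6 at 1.42 Å at the product end of the path. The blind forecast of 1.66 Å for C9-N6 at the transition state is exactly the calculated value and counts as a hit. The bond that is given up starts as C3-C9 at 1.49 Å at the reactant end of the path and appears as C3-C9 at 1.60 Å at the transition state. On that distance, the forecast of 1.97 Å for C3-C9 is 0.37 Å longer than the calculated value.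

The energy comes next. A word on conventions: unless something else is named, an energy here is an electronic energy at B3LYP-D3(BJ)/def2-SVP in the gas phase, and a barrier is counted from the minimum at the reactant end of the path. With two other functionals on the same geometries, the calculation gives a barrier in electronic energy above the minimum at the reactant end of the path at M06-2X/def2-TZVP//B3LYP-D3(BJ)/def2-SVP in the gas phase that comes to 67.8 kcal/mol and a barrier in electronic energy above the minimum at the reactant end of the path at ωB97M-V/def2-TZVP//B3LYP-D3(BJ)/def2-SVP in the gas phase that comes to 69.5 kcal/mol. The product end of the path is reached with a 28.8 kcal/mol reaction energy in electronic energy between the minima at the two ends of the path at B3LYP-D3(BJ)/def2-SVP in the gas phase. At the level of the geometries the migration has a barrier in electronic energy above the minimum at the reactant end of the path at B3LYP-D3(BJ)/def2-SVP in the gas phase that comes to 67.2 kcal/mol. The blind forecast of 54.0 kcal/mol for the barrier in electronic energy above the minimum at the reactant end of the path at B3LYP-D3(BJ)/def2-SVP in the gas phase lies 13.2 kcal/mol under the calculated value.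

What remains is how far along the saddle point sits. For this, bond orders are Wiberg bond orders in the IAO basis and charges are IAO charges. In these terms C9-N6 has made 56% of its change in bond order at the transition state, while C3-C9 has made 28% of its change in bond order. Across both, on average the two forming and breaking bonds stand at 42% of their change in bond order. As to the position on the path, the blind forecast that the transition state would be late does not hold: the transition state is central.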